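Look at what sits on the reacting atoms in this step: `C[N+:2](=[CH2:5])[N-:9]C(=O)C(F)(F)F.c1cc([C:4]#[CH:3])ccn1>>C[N:2]1[CH2:5][CH:3]=[C:4](c2ccncc2)[N:9]1C(=O)C(F)(F)F`. The step drawn here, read from left to right, is a 1,3-dipolar cycloaddition of an azomethine imine to an alkyne. What does the azomethine imine carry? N2 bears a methyl group and the formal positive charge, and a double bond joins it to C5, a methylene end. Its other neighbour, N9, bears the formal negative charge and a trifluoroacetyl group, attached through the carbonyl carbon. And the alkyne? It is a pyridine ring with an ethynyl group on the carbon opposite the ring nitrogen. C4 is the alkyne carbon attached to that ring carbon, and C3 is the terminal alkyne carbon, with one hydrogen. What do you find on the right? You find one molecule, with no formal charges. Two bonds form, and they are C5-C3 and N9-C4. The new C5-C3 bond links the methylene end to the alkyne carbon with the hydrogen, and the new N9-C4 bond links the acylated nitrogen to the alkyne carbon with the pyridine ring. Which bonds are gone? None breaks: C5-N2 drops to a single bond, and C3-C4, triple on the left, is a double bond on the right. How large is the new ring? Count N2, C5, C3, C4 and N9, and you have five atoms. All energies are electronic energies in the gas phase; the geometries come from B3LYP-D3(BJ)/def2-SVP and stay the same at both levels; a reaction energy is the difference between the separate, relaxed molecules of the two sides. At B3LYP/def2-SVP this step's reaction energy is -50.4 kcal/mol; at B3LYP-D3(BJ)/def2-SVP it is -59.8 kcal/mol; the shift is -9.4 kcal/mol. Among the 137 steps counted for this class, the same change of level shifts the reaction energy by -7.9 kcal/mol in the median, by -9.4 kcal/mol to -6.8 kcal/mol in eight of ten; this step is among those counted and lies at the lower end of that span. Given a further step of the class, the reaction energy at B3LYP-D3(BJ)/def2-SVP is estimated as the one at B3LYP/def2-SVP less 7.9 kcal/mol; the margin is 1.5 kcal/mol, as far as that span reaches from the median; it is the shift's spread that the margin measures: how near either level comes to the true value is another matter. Applied to this step, the rule turns -50.4 kcal/mol into -58.3 kcal/mol (less 7.9 kcal/mol), where B3LYP-D3(BJ)/def2-SVP gives -59.8 kcal/mol, 1.5 kcal/mol away, inside the margin.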